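Start with the groups around the reacting atoms in `c1cc(ccc1-c1cn(C[C@H]2c3c(C)c(O)ccc3[C@@H]3CC[C@]4(O)C[C@@]32C(=O)[C:9]4=[CH2:6])nn1)C.C1CCCC[CH:1]1>>C1[CH:1]([CH2:6][C:9]2[C@]3(C[C@@]4([C@@H](Cn5cc(nn5)-c5ccc(C)cc5)c5c(ccc(c5C)O)[C@@H]4CC3)C2=O)O)CCCC1`. C6 is a methylene end with only hydrogens besides its double bond to C9. C9 carries the ketone carbon and a ring carbon bearing a hydroxyl group. C1 is the radical carbon of the cyclohexyl radical, flanked by two ring carbons and bearing one hydrogen.

The step is an addition of a carbon radical to the methylene end of an alkene that bears a carbonyl group.

One bond forms, C6-C1, and C6-C9 becomes single. The product is drawn with its radical centre on C9, beside the ketone carbon.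

The forecaster reasoned that the cyclohexyl radical would be nucleophilic and the enone electron-poor, so the two should suit each other. The forecaster thought that C6 would be open to attack with no substituents on it. It expected the radical on C9 to gain from the neighbouring carbonyl group. The forecaster argued that swapping a pi bond for a sigma bond should release much energy and give an early transition state. The forecaster assumed that the radical would have to reorganize on approach, which should cost something. It reasoned that some attraction between the partners would be lost at the transition state, and that this should raise the barrier a little. It expected a forming bond of the length typical for alkyl radical additions to activated alkenes.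

The transition state shows C6-C1 measuring 2.41 Å at the transition state, and the product structure has C6-C1 measuring 1.55 Å at the path's product end. The blind forecast of 2.30 Å for C6-C1 in the transition state turned out 0.11 Å too short. Across the same structures, the alkene bond shows C6-C9 measuring 1.32 Å at the path's start, a C6-C9 distance of 1.35 Å at the saddle and a C6-C9 distance of 1.48 Å at the path's product end.

Now for how high the step is: numbers mean gas-phase electronic energy, measured from the two partners' complex. Both energies and geometries were obtained with OrbMol v2 (a neural network potential). This step has a 2.4 kcal/mol barrier. The blind forecast of 6.0 kcal/mol for the barrier was 3.6 kcal/mol too high. The product side comes with a -31.2 kcal/mol reaction energy, from the first minimum to the last. A single conformer and arrangement of the partners was followed, and a lower one is not ruled out. The potential imitates ωB97M-V in def2-TZVPD.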